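`C[C:7]1=[CH:6][CH:9]([OH:2])ON1`

A hydroxyl group on C9 and a methyl group on C7 stand at the reacting atoms of the step `C[C:7]1=[CH:6][CH:9]([OH:2])ON1>>C[C:7]1([OH:2])NO[CH:9]=[CH:6]1`. The steps classed with this one are steps that start from one molecule, taken from two public data sets and computed anew; they share one pattern of bonds with it: a carbon-oxygen bond forms, a carbon-oxygen bond breaks, a carbon-carbon single bond becomes a double bond and a carbon-carbon double bond becomes a single bond. The class takes in which changing bonds share an atom and leaves out all else in a structure; in size the members go up to 10 non-hydrogen atoms. The reactant is a five-membered ring of C7, C6, C9, an oxygen and a nitrogen. The ring oxygen links C9 to the ring nitrogen, which carries a hydrogen and closes the ring at C7. C7 and C6 share the double bond of the ring, and C6 bears one hydrogen. C9 bears one hydrogen, the ring oxygen and the hydroxyl oxygen O2, two oxygens on one carbon. C7 bears no hydrogen: its neighbours are the methyl group, the ring nitrogen and C6. The hydroxyl group changes carbon across C6: the new bond C7-O2 forms and C9-O2 breaks. C7-C6 drops to a single bond, and C9-C6 rises to a double bond. At the saddle point the reacting atoms C7, C6, C9 and O2 form a ring of four atoms. In the product, C7 is a saturated ring carbon bearing the methyl group, O2 and the ring nitrogen, and C9 bears one hydrogen and the ring oxygen alone. Barriers from the minimum at the reactant end of the path, in electronic energy, in the gas phase, on geometries optimised at B3LYP-D3(BJ)/def2-SVP. Between M06-2X/def2-TZVP and ωB97M-V/def2-TZVP this step's barrier moves by -3.4 kcal/mol: from 60.9 kcal/mol to 57.5 kcal/mol. For that change the class's median is -3.6 kcal/mol over 302 steps computed alike; eight of ten lie between -4.7 kcal/mol and -2.9 kcal/mol; this step lies inside that span. The barrier at M06-2X/def2-TZVP with the class's median added came within 1.1 kcal/mol of the barrier at ωB97M-V/def2-TZVP in eight of ten or more of these steps: allow for as much on a next step of the class. Taken as it is, this step's barrier at M06-2X/def2-TZVP misses the one at ωB97M-V/def2-TZVP by 3.4 kcal/mol; with the median added it reads 57.3 kcal/mol and misses by 0.2 kcal/mol: within the allowance. This step belongs to the 302 steps counted.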